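In `C[C:9]#[N+:6][CH-:4]/[C:3](C)=[N:5]/c1cccc(Cl)c1>>C[c:9]1[n:6][cH:4][c:3](C)[n:5]1-c1cccc(Cl)c1`, a methyl group sits on C9, another methyl group on C3 and a single hydrogen on C4, while N5 carries a benzene ring with a chlorine meta to the nitrogen. The step drawn here, read from left to right, is a ring closure of a C-imidoyl nitrile ylide to an imidazole. The reactant is one open chain, and its reacting atoms run in the order C9, N6, C4, C3, N5. C9 is the carbon of a triple bond to N6. N6 bears the formal positive charge, and C4, its neighbour, bears the formal negative charge. C3 is joined to C4 by a single bond and to N5 by a double bond. C9 and N5, the two ends of this chain, are unconnected in the reactant. Both ends belong to the same molecule, so the step needs no partner. C9-N5 forms, and this is the one new bond of the step. No bond breaks outright; the other changes are changes of order. C9-N6 goes from a triple bond to a double bond as drawn. C3-N5 drops to a single bond. C4-C3 rises to a double bond. The new ring in `C[c:3]1[cH:4][n:6][c:9](C)[n:5]1-c1cccc(Cl)c1` is five-membered, holds three carbons and two nitrogens, and carries no formal charge. C9 now stands between the two ring nitrogens and bears its methyl group. N5 is a ring member that bears the chlorinated benzene ring, and N6 is a ring member with no substituent. C4 keeps its hydrogen, and C3 keeps its methyl group. Counted from the reactant at its lowest located minimum: electronic energies, gas phase, geometries from B3LYP-D3(BJ)/def2-SVP throughout. -0.5 kcal/mol: by so much this step's barrier moves from B3LYP-D3(BJ)/def2-SVP, 1.3 kcal/mol, to ωB97M-V/def2-TZVP, 0.8 kcal/mol. Over 40 steps of the class, computed alike, that change has a median of -0.5 kcal/mol; its middle eight tenths run from -0.9 kcal/mol to +1.0 kcal/mol: this step lies inside that span. The class's median move, -0.5 kcal/mol, is small: what counts on a next step of this class computed alike is the allowance: the barrier at B3LYP-D3(BJ)/def2-SVP with the median added came within 1.5 kcal/mol of the barrier at ωB97M-V/def2-TZVP in eight of ten or more of these steps. For this step the sum is 0.8 kcal/mol and the barrier at ωB97M-V/def2-TZVP 0.8 kcal/mol: 0.0 kcal/mol apart, within the allowance; without the median added the miss is 0.5 kcal/mol; this step is itself among the 40 steps counted.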